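Let us put the step on the board and look at it the way the forecaster did, with the structures alone: `COC(=O)[C:4](C)=[N+:5]=[N-:2].N#C[C:6]#[CH:7]>>COC(=O)[C@@:4]1(C)[N:5]=[N:2][C:6](C#N)=[CH:7]1`. The forecaster reasoned that the diazo carbon C4 would be the nucleophilic end of the molecule on the left. As drawn, from left to right, this step is a 1,3-dipolar cycloaddition of a diazo compound to an alkyne. Partner A is `COC(=O)[C:4](C)=[N+:5]=[N-:2]`, which bears N2, C4 and N5, and partner B is `[CH:7]#[C:6]C#N`, which bears C6 and C7.

Before going on, we read the drawing together. C4 carries the methyl group and the ester group, and it is double-bonded to N5. N5 in turn is bonded to the terminal nitrogen N2. In the other molecule, C6 carries the cyano group and C7 carries a hydrogen, with the triple bond between them. C4-C7 forms and N2-C6 forms, so a ring of five atoms closes: C4, N5, N2, C6 and C7. In the drawn product C7-C6 drops to a double bond and C4-N5 drops to a single bond.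

Now back to the forecaster's line of thought. The forecaster reasoned that C7 would be the electrophilic end of the alkyne. Attack there should place the developing negative charge next to the cyano group. The pairing of C4 with C7 and of N2 with C6 was thought to be the natural one. The forecaster concluded that C4-C7 should be the more advanced bond at the transition state. N2-C6 was expected to trail and to stay noticeably longer. For the height of the barrier, the forecaster reasoned that the open end at C7 would keep the cost down. It reasoned that the methyl group on C4 would raise the barrier slightly. The forecaster judged that the transition state would lie early on the path. It reasoned that the forming bonds would still be long and the reactants only modestly distorted.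

Now we open the calculation and take the geometry. The optimised saddle point has a single imaginary frequency of 441i cm-1. Along the bond at the diazo carbon we read C4-C7 measuring 2.11 Å at the transition state, and the forecast of 2.25 Å for C4-C7 is 0.14 Å longer than the calculated value and counts as a hit. The second forming bond comes in as N2-C6 measuring 2.43 Å; the forecast of 2.70 Å for N2-C6 is 0.27 Å longer than the calculated value. Following the mode on to the closed ring, we meet C4-C7 measuring 1.49 Å at the product end of the path and N2-C6 measuring 1.44 Å.

How far have the electrons gone at the saddle point? We need a convention for that question. The bond orders are of Wiberg's kind, in the IAO basis and the charges are IAO charges, at B3LYP-D3(BJ)/def2-SVP. For the two new bonds we read a bond order of 0.36 for C4-C7 at the transition state and a bond order of 0.21 for N2-C6. The three bonds already present carry a bond order of 1.21 for C4-N5, a bond order of 2.40 for C7-C6 and a bond order of 2.36 for N5-N2. C4-C7 stands at 36% of its change in bond order, and N2-C6 stands at 20% of its change in bond order. On average the two forming bonds stand at 28% of their change in bond order. The blind forecast that the transition state would be early holds: this is an early transition state.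

Next we ask about the sequence of events. Along the path the bonds change in one stage, and along the path C4-C7 changes before N2-C6. Of the stretching of the two forming bonds in the imaginary mode, C4-C7 makes up 64%.

Which way does the charge travel? Partner A has given up 0.20 e of charge at the transition state, and partner B has taken up 0.20 e of charge at the transition state. Which pair of frontier orbitals lies closer? The gap from the HOMO of partner A to the LUMO of partner B at B3LYP-D3(BJ)/def2-SVP, 4.7 eV, is smaller than the gap from the HOMO of partner B to the LUMO of partner A at B3LYP-D3(BJ)/def2-SVP, 6.8 eV.

We come to the energies, and we fix the convention on the board. Unless something else is named, an energy here is an electronic energy at PBE0-D3(BJ)/def2-TZVP on geometries from B3LYP-D3(BJ)/def2-SVP in the gas phase, and a barrier is counted from the separated molecules. Bending the two molecules into their saddle-point shapes has a price. The electronic distortion energy of partner A at B3LYP-D3(BJ)/def2-SVP in the gas phase, 17.0 kcal/mol, is larger than that of partner B, 9.8 kcal/mol. Set beside those two figures comes an electronic interaction energy of -17.1 kcal/mol between the two distorted partners at the transition state at B3LYP-D3(BJ)/def2-SVP in the gas phase.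

We look past the saddle point to the closed ring, where the calculation places a -48.8 kcal/mol reaction energy in electronic energy between the separate, relaxed molecules of the two sides at PBE0-D3(BJ)/def2-TZVP//B3LYP-D3(BJ)/def2-SVP in the gas phase. Then we return to the climb itself. The geometry level offers a 9.8 kcal/mol barrier in electronic energy above the separated molecules at B3LYP-D3(BJ)/def2-SVP in the gas phase. Next comes a 10.4 kcal/mol barrier in electronic energy above the separated molecules at PBE0-D3(BJ)/def2-TZVP//B3LYP-D3(BJ)/def2-SVP in the gas phase. The blind forecast of 13.5 kcal/mol for the barrier in electronic energy above the separated molecules at PBE0-D3(BJ)/def2-TZVP//B3LYP-D3(BJ)/def2-SVP in the gas phase lies 3.1 kcal/mol over the calculated value.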